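At the reactant end of the path stand two separate molecules, each atom of interest carrying its label: `C[N-:2][N+:6]#[C:1]c1ccc(F)cc1.C1CC1[C:3]#[CH:8]>>C[n:2]1[n:6][c:1](-c2ccc(F)cc2)[cH:8][c:3]1C1CC1`. In the left-hand molecule a chain of three atoms runs from N2 through N6 to C1. N2 carries a methyl group and the negative formal charge, N6 carries the positive formal charge, a triple bond joins N6 to C1, and C1 bears the fluorophenyl ring. The right-hand molecule is a terminal alkyne: C3 bears the cyclopropyl ring, C8 bears the hydrogen, and a triple bond joins the two.

The step drawn here, read from left to right, is a 1,3-dipolar cycloaddition of a nitrile imine to an alkyne.

Two bonds form, C1-C8 and N2-C3, and they join the two ends of the chain to the two alkyne carbons. Read round the product, the ring runs N2, N6, C1, C8, C3 and back to N2, five atoms, three of them from the left-hand molecule and two from the alkyne. N2 keeps its methyl group, C1 its fluorophenyl ring, C3 its cyclopropyl ring and C8 its hydrogen, and N6 carries no substituent. The formal charges on N2 and N6 are gone from the drawn product.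

Following C1, C8, N2 and C3 along the path takes energies and bond orders. Energies are given in electronic energy at B3LYP-D3(BJ)/def2-SVP in the gas phase and a barrier is counted from the complex of the two partners, unless something else is named. Charges are IAO charges and bond orders are Wiberg bond orders in the IAO basis.

How far apart do C1 and C8 stand, and N2 and C3? 1% into the stretch of the path in which the bonds change, the electronic energy at B3LYP-D3(BJ)/def2-SVP in the gas phase stands at 10.9 kcal/mol above the complex of the two partners; C1-C8 is 2.58 Å long (bond order 0.08), N2-C3 is 2.73 Å long (0.06).

With C1-C8 and N2-C3 in view, where does the transition state lie? 19% of the stretch of the path in which the bonds change lies before the transition state.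

How high is the saddle point that these four atoms pass? The calculation gives a barrier of 13.2 kcal/mol at B3LYP-D3(BJ)/def2-SVP in the gas phase, in electronic energy, above the complex of the two partners. Beside it stands a barrier of 15.0 kcal/mol at ωB97M-V/def2-TZVP//B3LYP-D3(BJ)/def2-SVP in the gas phase, in electronic energy, above the complex of the two partners.

How far have C1-C8 and N2-C3 changed in bond order at the transition state? At the transition state the two forming bonds stand, on average, at 15% of their change in bond order; under 40% counts as early and over 60% as late, so it is early; the per cent of the stretch measures something else, the place on the way. The path runs in one stage.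

How long are C1-C8 and N2-C3 past the transition state? 25% into the stretch of the path in which the bonds change, the electronic energy at B3LYP-D3(BJ)/def2-SVP in the gas phase stands at 12.7 kcal/mol above the complex of the two partners; C1-C8 is 2.23 Å long (bond order 0.31), N2-C3 is 2.48 Å long (0.21). From the point at 25% of that stretch the energy has 117.2 kcal/mol yet to fall to the minimum at the product end of the path. The step carries a -104.5 kcal/mol reaction energy at B3LYP-D3(BJ)/def2-SVP in the gas phase, in electronic energy, between the minima at the two ends of the path.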